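The bonds to be made and broken are named by the atom labels in `O=c1o[cH:5][cH:7][c:3](C(F)(F)F)[cH:2]1.CO[C:6]#[C:4]C>>CO[C:6]1=[C:4](C)[C@@H:2]2C(=O)O[C@H:5]1[CH:7]=[C:3]2C(F)(F)F`. The step drawn here, read from left to right, is a Diels-Alder reaction of a 2-pyrone with an alkyne.

The pyrone `O=c1o[cH:5][cH:7][c:3](C(F)(F)F)[cH:2]1` is a six-membered ring of five carbons and one oxygen. From the carbonyl carbon the ring runs through the ring oxygen to C5, C7, C3 and C2, and C2 is bonded back to the carbonyl carbon. C2, C5 and C7 each carry a hydrogen, and C3 carries the trifluoromethyl group. Written with localised double bonds, the ring has one double bond between C2 and C3 and another between C7 and C5, with the single bond C3-C7 between them. The reacting ends of this unit are C2, beside the carbonyl carbon, and C5, beside the ring oxygen. The alkyne `CO[C:6]#[C:4]C` has the triple bond C4-C6, where C6 bears a methoxy group and C4 bears a methyl group.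

Two bonds form: C2-C4 and C5-C6. The methyl-bearing carbon of the alkyne joins the ring carbon beside the carbonyl group, and the methoxy-bearing carbon joins the ring carbon beside the ring oxygen. No bond breaks outright in this step; the other changes are changes of bond order. C2-C3 drops to a single bond, C7-C5 drops to a single bond, C3-C7 rises to a double bond, and C4-C6 drops to a double bond.

The product `CO[C:6]1=[C:4](C)[C@@H:2]2C(=O)O[C@H:5]1[CH:7]=[C:3]2C(F)(F)F` has a new six-membered ring of carbons, C2, C4, C6, C5, C7 and C3, bridged between C2 and C5 by the lactone unit. C2 and C5 are now bridgeheads, each with one hydrogen.

In this class two molecules meet at the saddle point; level, geometries and harmonic frequencies: B3LYP-D3(BJ)/def2-SVP; ideal gases, 298.15 K, 1 atm each; barriers count from the separated molecules. From electronic to Gibbs free energy a barrier adds three changes: zero-point energy, thermal enthalpy, and entropy times minus the temperature. A correction of +14.6 kcal/mol leads from 16.2 kcal/mol in electronic energy to 30.8 kcal/mol in free energy. The entropy term alone comes to +14.4 kcal/mol: at the saddle point two molecules move as one unit, and free motion has turned into vibration. 157 reactions of the class are counted: their median correction is +13.5 kcal/mol, and four of five run from +12.4 kcal/mol to +14.8 kcal/mol; here it lies inside that range. A margin of 1.3 kcal/mol around the electronic barrier plus 13.5 kcal/mol took in at least four in five of these reactions: keep it for a further reaction. Here: 16.2 kcal/mol plus 13.5 kcal/mol makes 29.7 kcal/mol, against 30.8 kcal/mol computed: 1.1 kcal/mol apart, inside the margin.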